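`C=[C:1](/[C:6](C)=[N:3]/C)[CH3:9]`

Student: What does it do to the barrier of this methyl shift if the methyl group on C6 is swapped for a hydroxy group?

Begin with the drawn structures. The methyl member is `C=[C:1](/[C:6](C)=[N:3]/C)[CH3:9]` and gives `C=[C:1]=[C:6](C)[N:3](C)[CH3:9]`; the hydroxy member is `C=[C:1](/[C:6](O)=[N:3]/C)[CH3:9]` and gives `C=[C:1]=[C:6](O)[N:3](C)[CH3:9]`. In both reactants C1 carries a methylene group, the methyl carbon C9 and C6, and C6 is double-bonded to N3, which bears a methyl group of its own. Between reactant and product C9-C1 breaks and C9-N3 forms. C6-C1 rises to a double bond, and C6-N3 drops to a single bond. At the saddle point the reacting atoms C9, C1, C6 and N3 make a ring of four atoms. The group that varies stands on C6. That atom is bonded to C1 and to N3, the two atoms that exchange C9, and it has no bond to C9 on either side.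

What would one say from the structures alone? The forecaster reasoned that a hydroxy group on C6 would donate into the carbon-nitrogen double bond and would stabilise the reactant. It thought that this donation would bring the group no comparable benefit at the transition state, where the imine bond should be partly broken. The forecaster judged the methyl group to be a weak substituent that should act alike on reactant and transition state. It therefore expected the methyl member to have the lower barrier.

Before any energy, the convention: energies are given in electronic energy at B3LYP-D3/TZVP in the gas phase, unless something else is named, and a barrier is counted from the reactant as the data set optimised it on its own. The energies are the RGD1 data set's own, at B3LYP-D3/TZVP; the set assigned each saddle point to its reaction with a trained classifier and reports no path followed from any of them at a DFT level; bond orders and charges are ours, at B3LYP-D3(BJ)/def2-SVP on the data set's geometries. On which member it is, the blind forecast that the methyl member would have the lower barrier holds: the barrier in electronic energy at B3LYP-D3/TZVP in the gas phase (above the reactant as the data set optimised it on its own) for the methyl member, 95.8 kcal/mol, is lower than that for the hydroxy member, 97.2 kcal/mol. Put as a difference between the two, the barrier in electronic energy at B3LYP-D3/TZVP in the gas phase (above the reactant as the data set optimised it on its own) of the hydroxy member lies 1.4 kcal/mol above that of the methyl member. As for the size of that gap: the blind forecast of 3.0 kcal/mol for the gap by which the methyl member would lie below the other, both barriers taken in electronic energy at B3LYP-D3/TZVP in the gas phase (above the reactant as the data set optimised it on its own), came out 1.6 kcal/mol too large, which counts as a hit.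

Now set the two saddle points side by side. A word on the quantities that come next: the bond orders are of Wiberg's kind, in the IAO basis and the charges are IAO charges, at B3LYP-D3(BJ)/def2-SVP on the data set's geometries. For where each saddle point stands between its two sides, the transition state is central in both members. For the two bonds to C9, the two members are about the same in the mean share of their change in bond order that the two forming and breaking bonds have made and the synchronicity, all at the transition state.

That leaves the charges on the reacting atoms. Take the migrating carbon to begin with: the charge on C9 at the transition state of the methyl member, -0.32 e, is more negative than that at the transition state of the hydroxy member, -0.29 e. Then the nitrogen that receives it: the charge on N3 at the transition state of the hydroxy member, -0.23 e, is more negative than that at the transition state of the methyl member, -0.19 e. Then the carbon that gives it up, which is a neighbour of the varied position: the charge on C1 at the transition state of the methyl member, -0.17 e, is more positive than that at the transition state of the hydroxy member, -0.24 e.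

The product sides differ as well, for there the varied group shares C6 with the amino nitrogen: the reaction energy in electronic energy at B3LYP-D3/TZVP in the gas phase (between the molecules of the two sides, each as the data set optimised it on its own) for the methyl member, 24.4 kcal/mol, is lower than that for the hydroxy member, 31.0 kcal/mol.

Which of the charges goes with the barrier in these two reactions?

In this pair the lower barrier in electronic energy at B3LYP-D3/TZVP in the gas phase goes with the less negative charge on C1 at the transition state.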